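The question: in `COc1cccc(-c2ccc[c:8]([C:4](=O)[N:6]=[N+:2]=[N-:7])c2)c1>>COc1cccc(-c2ccc[c:8]([N:6]=[C:4]=O)c2)c1.[N:2]#[N:7]`, with C8-N6 to be made and C8-C4 and N6-N2 to be broken, what barrier does the step carry? The step drawn here, read from left to right, is a Curtius rearrangement.

The reactant is an acyl azide on a biaryl frame. Two benzene rings, each of six carbon atoms, are joined by one carbon-carbon single bond. One ring carries a methoxy group meta to that link. The other ring carries the acyl azide group, also meta to the link, at its ring carbon C8.

C8 is bonded to the carbonyl carbon C4, and C4 bears a double bond to oxygen and a single bond to N6. From N6 the azide chain runs on through N2 to N7: N6 is double-bonded to N2, and N2 is double-bonded to N7. N2 carries a formal positive charge and N7 a formal negative charge.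

The changes fall on five atoms: C8, C4, N6, N2 and N7. The methoxy group, its ring and the link between the rings are the same on both sides of the arrow.

In the products, C8-N6 is the new bond to the ring, C4-N6 rises to a double bond, and N2-N7 rises to a triple bond. C4 now bears two double bonds, one to N6 and one to oxygen, which makes `COc1cccc(-c2cccc(N=C=O)c2)c1` an isocyanate. N2 and N7 stand apart as neutral dinitrogen, `N#N`.

Electronic energies in the gas phase, barriers from the reactant at its lowest located minimum; both levels on geometries from B3LYP-D3(BJ)/def2-SVP.

40.7 kcal/mol at B3LYP/def2-SVP, 41.1 kcal/mol at B3LYP-D3(BJ)/def2-SVP: this step's barrier moves by +0.4 kcal/mol between the two.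

The class's own record, 203 steps computed alike: a median move of +0.3 kcal/mol, eight of ten from -0.2 kcal/mol to +0.6 kcal/mol: this step lies inside that span.

Between B3LYP/def2-SVP and B3LYP-D3(BJ)/def2-SVP the class's median move is small, +0.3 kcal/mol: on a next step of this class computed alike it is the allowance that counts: 0.5 kcal/mol around the barrier at B3LYP/def2-SVP with the median added, as in eight of ten or more of these steps.

On this step itself 40.7 kcal/mol with the median added gives 41.0 kcal/mol, 0.1 kcal/mol from the 41.1 kcal/mol at B3LYP-D3(BJ)/def2-SVP: within that allowance. On the same geometries the more reliable ωB97M-V/def2-TZVP gives this step a barrier of 32.0 kcal/mol.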